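Student: In `[H]/N=[C:5](\[CH:8]=O)[C:2](N)=O`, how does the formyl hydrogen end up on the amide carbon, and in what sequence do the bonds give way?

Start with what the drawing shows. The central carbon C5 carries three things: an imine nitrogen with its hydrogen, the formyl group built on C8, and the primary amide group built on C2. H8 is the hydrogen of the formyl group. The labelled reaction is `[H]/N=[C:5](\[CH:8]=O)[C:2](N)=O>>N[CH:2]=O.N=[C:5]=[C:8]=O`. C2-H8 forms, while C8-H8 breaks and C2-C5 breaks. The amide carbon leaves with H8 as `N[CH:2]=O`, and what remains of the skeleton is `N=[C:5]=[C:8]=O`, in which C5 and C8 are both doubly bonded on either side. The reacting atoms C2, C5, C8 and H8 make up a ring of four atoms at the transition state.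

What would one expect from the structures alone? A forecaster who saw only the drawings expected a costly step. The forecaster reasoned that a ring this small forces the hydrogen transfer into a bent arrangement. It reasoned that the formyl hydrogen should be reluctant to leave and that the amide carbon should be reluctant to take it. On the sequence, the forecaster argued that C2 would have to pyramidalize to receive H8, so that the hydrogen would come off C8 before it is firmly held by C2. The forecaster pictured a path uneven enough that it would run in two stages around a single transition state. It expected that transition state to be central.

Now walk along the computed path. Two conventions come up front. For the energies, the level is B3LYP-D3(BJ)/def2-SVP in the gas phase and the energies are given in electronic energy, unless something else is named; a barrier is counted from the minimum at the reactant end of the path. For the bonding, charges are IAO charges and bond orders are Wiberg bond orders in the IAO basis.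

Look at the carbon skeleton and ask where H8 stands meanwhile: at 24% of the stretch of the path in which the bonds change the electronic energy at B3LYP-D3(BJ)/def2-SVP in the gas phase is 47.6 kcal/mol above the minimum at the reactant end of the path, with C2-H8 at 2.65 Å (bond order 0.00), C8-H8 at 1.13 Å (0.87), C2-C5 at 2.01 Å (0.59). Compare for yourself the three bonds in that snapshot.

That raises the question of sequence between the skeleton bond and the hydrogen transfer. The calculation is clear here: along the path C2-C5 changes before C2-H8. Likewise, along the path C2-C5 changes before C8-H8.

Where is the top of the hill? In the calculation the transition state lies at 71% of the stretch of the path in which the bonds change. The climb to it comes out as an 86.1 kcal/mol barrier in electronic energy above the minimum at the reactant end of the path at B3LYP-D3(BJ)/def2-SVP in the gas phase. A single-point energy on the same geometries gives a 92.8 kcal/mol barrier in electronic energy above the minimum at the reactant end of the path at ωB97M-V/def2-TZVP//B3LYP-D3(BJ)/def2-SVP in the gas phase.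

Next, keep your eye on H8 between its two carbon partners just past the summit: at 76% of the stretch of the path in which the bonds change the electronic energy at B3LYP-D3(BJ)/def2-SVP in the gas phase is 83.2 kcal/mol above the minimum at the reactant end of the path, with C2-H8 at 1.29 Å (bond order 0.54), C8-H8 at 1.43 Å (0.31), C2-C5 at 2.48 Å (0.10). Set the two lengths to H8 beside those of the previous snapshot and you see where the hydrogen has gone.

What became of the forecast can now be said, item by item. On the height, the blind forecast of 60.0 kcal/mol for the barrier in electronic energy above the minimum at the reactant end of the path at B3LYP-D3(BJ)/def2-SVP in the gas phase came out 26.1 kcal/mol too low. The blind forecast that the transition state would be central holds: judged by how far the bond changes have come, the transition state is central. Regarding the two bonds to H8: the forecast that C8-H8 would change before C2-H8 along the path stays open: the calculation does not settle it. As for the overall shape of the path, the forecast that the path would run in two stages does not hold: along the path the bonds change in one stage.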